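`N#Cc1ccc([C:4]2([N+:6](=[O:7])[O-:9])CC[CH2:8]2)cc1`

We have three bonds to look at on the board: H8-O9, H8-C8 and C4-N6. Let us write out the whole step with its reacting atoms labelled: `N#Cc1ccc([C:4]2([N+:6](=[O:7])[O-:9])CC[CH2:8]2)cc1>>N#Cc1ccc([C:4]2=[CH:8]CC2)cc1.[N:6](=[O:7])[OH:9]`. H8-O9 forms, H8-C8 breaks and C4-N6 breaks, which makes one bond made and two lost.

The step drawn here, read from left to right, is a five-centre loss of nitrous acid from a nitroalkane.

Now we read the structures. On the left, C4 belongs to a four-membered carbon ring and carries both a benzene ring and the nitro group. The benzene ring bears a cyano group opposite C4. C8 is the ring neighbour of C4 and holds H8. N6 carries a positive formal charge, and O9, one of its two oxygens, carries the negative one. On the right, C8-C4 rises to a double bond inside the four-membered ring, giving `N#Cc1ccc([C:4]2=[CH:8]CC2)cc1`. N6 leaves with O7 and O9, and the former H8 now sits on O9, giving `O=NO`.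

Our saddle point and the minima on both sides were optimised at B3LYP-D3(BJ)/def2-SVP in gas phase. Every other level on the board is a single point on those structures. Two questions come first. How high does the saddle point stand above the reactant? Where do the two separate products lie relative to it? To fix our terms, here the level is B3LYP-D3(BJ)/def2-SVP in the gas phase, energies are told in electronic energy and a barrier is measured from the reactant at its lowest located minimum, save where something else is named.

The geometry's own level gives a barrier that comes to 42.5 kcal/mol above the reactant at its lowest located minimum, in electronic energy at B3LYP-D3(BJ)/def2-SVP in the gas phase. For the step as a whole, we write down a 24.4 kcal/mol reaction energy between the separate, relaxed molecules of the two sides, in electronic energy at B3LYP-D3(BJ)/def2-SVP in the gas phase.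

What becomes of these two numbers when we keep the structures and change the level? Next on the board is B3LYP-D3(BJ)/6-31G(d), which differs from the geometry's own level in its basis set. Its single point yields a barrier that comes to 43.9 kcal/mol above the reactant at its lowest located minimum, in electronic energy at B3LYP-D3(BJ)/6-31G(d)//B3LYP-D3(BJ)/def2-SVP in the gas phase. Beside that barrier we place a 24.2 kcal/mol reaction energy between the separate, relaxed molecules of the two sides, in electronic energy at B3LYP-D3(BJ)/6-31G(d)//B3LYP-D3(BJ)/def2-SVP in the gas phase. Set against B3LYP-D3(BJ)/def2-SVP, B3LYP-D3(BJ)/6-31G(d)//B3LYP-D3(BJ)/def2-SVP raises the barrier, counted from the reactant at its lowest located minimum, by 1.4 kcal/mol; both barriers are in electronic energy in the gas phase.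

Now we turn to another functional, starting with M06-2X/6-311+G(d,p). The computed single point comes with a barrier that comes to 48.0 kcal/mol above the reactant at its lowest located minimum, in electronic energy at M06-2X/6-311+G(d,p)//B3LYP-D3(BJ)/def2-SVP in the gas phase. For the whole step we note a 21.5 kcal/mol reaction energy between the separate, relaxed molecules of the two sides, in electronic energy at M06-2X/6-311+G(d,p)//B3LYP-D3(BJ)/def2-SVP in the gas phase. Set against B3LYP-D3(BJ)/def2-SVP, M06-2X/6-311+G(d,p)//B3LYP-D3(BJ)/def2-SVP raises the barrier, counted from the reactant at its lowest located minimum, by 5.5 kcal/mol; both barriers are in electronic energy in the gas phase.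

One basis set remains on our list, in M06-2X/def2-TZVP. Here the calculation arrives at a barrier that comes to 48.3 kcal/mol above the reactant at its lowest located minimum, in electronic energy at M06-2X/def2-TZVP//B3LYP-D3(BJ)/def2-SVP in the gas phase. The two sides of the step stand apart by a 19.6 kcal/mol reaction energy between the separate, relaxed molecules of the two sides, in electronic energy at M06-2X/def2-TZVP//B3LYP-D3(BJ)/def2-SVP in the gas phase. Set against B3LYP-D3(BJ)/def2-SVP, M06-2X/def2-TZVP//B3LYP-D3(BJ)/def2-SVP raises the barrier, counted from the reactant at its lowest located minimum, by 5.8 kcal/mol; both barriers are in electronic energy in the gas phase.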